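`CC[C:4](C)=[N+:8]=[N-:6].C[C:7]#[C:3]CO`

Let us put the bonds on the board, by their labels. C4-C3 forms, and N6-C7 forms. Those are the two new bonds, and nothing is drawn as broken. The partners are `CC[C:4](C)=[N+:8]=[N-:6]`, where C4 carries an ethyl and a methyl group and is joined through N8 to the terminal N6, and `C[C:7]#[C:3]CO`, where C7 carries a methyl group and C3 carries the hydroxymethyl group. The product we draw as `CC[C@:4]1(C)[N:8]=[N:6][C:7](C)=[C:3]1CO`.

We read the ring off the product drawing: C4, N8, N6, C7, C3 and back to C4. In the drawing C4-N8 drops to a single bond. The triple bond of the alkyne, C3-C7, becomes a double bond inside the ring. C4 ends with four different neighbours, and it is drawn as a stereocentre.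

At the saddle point the reacting atoms form a ring of five atoms, the same five that we have just walked round.

Now the questions, which we leave open on the board. How does the path look as a whole? Where on it does the transition state lie? How long are the two new bonds there, and what are their bond orders? How high is the barrier?

Two conventions, so that we all speak of the same things: bond orders are Wiberg bond orders in the IAO basis and charges are IAO charges. And for the energies, energies are given in electronic energy at B3LYP-D3(BJ)/def2-SVP in the gas phase, unless something else is named, and a barrier is counted from the complex of the two partners.

As for the overall shape, the path has a single stage.

We start at the reactant end and look at the two gaps, from C4 across to C3 and from N6 across to C7. In the calculation, at 2% of the stretch of the path in which the bonds change the electronic energy at B3LYP-D3(BJ)/def2-SVP in the gas phase is 9.4 kcal/mol above the complex of the two partners, with C4-C3 at 2.65 Å (bond order 0.06), N6-C7 at 2.61 Å (0.06).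

What do we look at next? The same two distances and their bond orders, now at the top of the profile. We locate the top on the path; the transition state lies at 32% of the stretch of the path in which the bonds change. There, at 32% of the stretch of the path in which the bonds change the electronic energy at B3LYP-D3(BJ)/def2-SVP in the gas phase is 15.4 kcal/mol above the complex of the two partners, with C4-C3 at 2.32 Å (bond order 0.26), N6-C7 at 2.30 Å (0.25). Measured on the bonds themselves, judged by how far the bond changes have come, the transition state is early.

We go on beyond the top, toward the product end, and ask where each new bond reaches its midpoint. For the carbon-carbon bond, C4-C3 is half changed at 49% of the stretch of the path in which the bonds change. For the nitrogen-carbon bond, N6-C7 is half changed at 55% of that stretch.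

That leaves the height of the barrier. The path's own profile has a barrier in electronic energy above the complex of the two partners at B3LYP-D3(BJ)/def2-SVP in the gas phase that comes to 15.4 kcal/mol. A single-point energy on the same geometries yields a barrier in electronic energy above the complex of the two partners at ωB97M-V/def2-TZVP//B3LYP-D3(BJ)/def2-SVP in the gas phase that comes to 16.8 kcal/mol.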